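`[Cl:3][C:5][Cl:4].CC[C:8]#[C:6]C(=O)OC`

Which bonds have to be made and broken among C5, C6 and C8? Read them off the reaction as drawn: `[Cl:3][C:5][Cl:4].CC[C:8]#[C:6]C(=O)OC>>CC[C:8]1=[C:6](C(=O)OC)[C@:5]1([Cl:3])[Cl:4]`. As drawn, from left to right, this step is an addition of a singlet carbene to an alkyne (a cyclopropene forms). Now take the two molecules in turn. The carbene is `[Cl:3][C:5][Cl:4]`: you see C5 with just two neighbours, Cl3 and Cl4, joined to each by a single bond, and it bears no hydrogen and no carbon. The second molecule is `CC[C:8]#[C:6]C(=O)OC`, and its reacting unit is the triple bond between C8 and C6. What sits on those two atoms? C8 bears an ethyl group. C6 bears a methyl ester group, joined through its carbonyl carbon. The two ends of the alkyne therefore carry different groups, and neither end bears a hydrogen. Neither molecule has a formal charge. Now count the changes. Which bonds are new? There are two: C5-C8 forms and C5-C6 forms, both running from the one carbon C5 to the two ends of the triple bond. Which bond breaks outright? As drawn, none does. C8 and C6 remain bonded to each other, by a triple bond on the left of the reaction and by a double bond on the right. Cl3 and Cl4 remain on C5, each drawn with a single bond on both sides. What is new in the product? It holds a three-membered ring. C5 now has four neighbours, C6, C8, Cl3 and Cl4, while C8 still bears its ethyl group and C6 its ester group. Gas phase, electronic energies, barriers from the complex of the two partners; the geometries come from B3LYP-D3(BJ)/def2-SVP. The barriers here count from the complex to which the two molecules first bind: at M06-2X/def2-TZVP it lies 4.8 kcal/mol below them, and from them the barrier would read -0.2 kcal/mol, a negative number. The barrier of this step: 4.6 kcal/mol at M06-2X/def2-TZVP; 5.0 kcal/mol at ωB97M-V/def2-TZVP; the move, +0.4 kcal/mol. Of its class 111 steps are computed alike: for them that move has a median of +0.9 kcal/mol, and eight of ten lie between +0.4 kcal/mol and +1.6 kcal/mol: this step lies at the lower edge of that span. What to allow for on a next step of this class computed alike: 0.7 kcal/mol around the barrier at M06-2X/def2-TZVP with the class's median added, as in eight of ten or more of these steps. For this step the sum is 5.5 kcal/mol and the barrier at ωB97M-V/def2-TZVP 5.0 kcal/mol: 0.5 kcal/mol apart, within the allowance; with nothing added the two barriers lie 0.4 kcal/mol apart; this step is one of the 111 steps counted.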